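What do the two molecules in this step turn into, and which bonds change on the way?

Start with the groups at the reacting atoms in `CC(=O)[CH:2]=[N+:9]=[N-:3].CN(C)[C:1]#[N:4]>>CC(=O)[C@@H:2]1[N:9]=[N:3][N:4]=[C:1]1N(C)C`. C2 carries an acetyl group and one hydrogen, and C1 carries a dimethylamino group.

As drawn, from left to right, this step is a 1,3-dipolar cycloaddition of a diazo compound to a nitrile.

On the left stand two molecules. The diazo compound `CC(=O)[CH:2]=[N+:9]=[N-:3]` is built on a chain of C2, N9 and N3, with a double bond from C2 to N9 and another from N9 to N3; N9 bears a formal positive charge and N3 a formal negative charge. The nitrile `CN(C)[C:1]#[N:4]` has a triple bond between C1 and N4. On the right stands one molecule, `CC(=O)[C@@H:2]1[N:9]=[N:3][N:4]=[C:1]1N(C)C`, with a five-membered ring of two carbons and three nitrogens and with no formal charges. Two bonds are new: C2-C1 forms between the two carbons, and N3-N4 forms between two nitrogens. No bond is gone outright. C2-N9 drops to a single bond, and C1-N4 drops to a double bond. C2 is drawn as a stereocentre, with four single bonds.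

Electronic energies in the gas phase are used throughout; each reaction energy is taken between the separate, relaxed molecules of the two sides; both levels are run on one set of geometries, from B3LYP-D3(BJ)/def2-SVP. This step's reaction energy reads -11.0 kcal/mol at B3LYP/def2-SVP and -18.2 kcal/mol at B3LYP-D3(BJ)/def2-SVP; that is a shift of -7.2 kcal/mol. In this class, with 63 steps counted, the shift has its median at -6.5 kcal/mol; -8.5 kcal/mol to -5.0 kcal/mol holds eight of ten; this step is among those counted and lies inside that span. For a further step in this class, the reaction energy at B3LYP-D3(BJ)/def2-SVP is estimated as the one at B3LYP/def2-SVP less 6.5 kcal/mol, give or take 2.0 kcal/mol (how far the span above reaches from its median); the margin is on the shift between the two levels alone, not on how accurate either level is. This step by the rule: -11.0 kcal/mol less 6.5 kcal/mol comes to -17.5 kcal/mol, against -18.2 kcal/mol at B3LYP-D3(BJ)/def2-SVP; 0.7 kcal/mol apart, inside the margin.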